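`O=[N+]([O-])c1cccc(-c2ccc(-[c:2]3[o:3][c:5](=O)[s:1][n:4]3)cc2)c1`

On the ring carbon C2 sits an aryl group: a benzene ring that carries, at the position opposite C2, a second benzene ring with a nitro group meta to the link between the two rings. C2 has two ring neighbours, O3 and N4. Next to O3 stands the carbonyl carbon C5, which bears an exocyclic oxygen and is bonded to S1, and S1 closes the ring back to N4. The reaction as drawn is `O=[N+]([O-])c1cccc(-c2ccc(-[c:2]3[o:3][c:5](=O)[s:1][n:4]3)cc2)c1>>O=[C:5]=[O:3].O=[N+]([O-])c1cccc(-c2ccc([C:2]#[N+:4][S-:1])cc2)c1`. As drawn, from left to right, this step is a loss of carbon dioxide from a 1,3,4-oxathiazol-2-one to a nitrile sulfide.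

The starting material is one molecule, and its heterocycle is a five-membered ring of C2, O3, C5, S1 and N4. Two bonds of that ring break: C2-O3 and S1-C5. Cutting them splits the ring into two fragments, with O3, C5 and the carbonyl oxygen on one side and C2, N4 and S1 on the other. The sulfur stays on N4, and the aryl group stays on C2. The two benzene rings and the nitro group take no part in the bond changes.

C5-O3 rises to a double bond, and C5 now bears two doubly bonded oxygens and nothing else: this fragment leaves as carbon dioxide, `O=C=O`. The other product is `O=[N+]([O-])c1cccc(-c2ccc([C:2]#[N+:4][S-:1])cc2)c1`. In it, C2-N4 is a triple bond, N4 carries a formal positive charge, and S1 is a terminal sulfur with a formal negative charge.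

Geometries from B3LYP-D3(BJ)/def2-SVP; on them electronic energies in the gas phase, barriers from the reactant at its lowest located minimum. This step's barrier is 41.0 kcal/mol at M06-2X/def2-TZVP and 42.1 kcal/mol at ωB97M-V/def2-TZVP: it moves by +1.1 kcal/mol. Of its class 170 steps are computed alike: for them that move has a median of +1.1 kcal/mol, and eight of ten lie between +0.7 kcal/mol and +1.2 kcal/mol: this step lies inside that span. In eight of ten or more of these steps the class's median, added to the barrier at M06-2X/def2-TZVP, gave the barrier at ωB97M-V/def2-TZVP to within 0.4 kcal/mol: on a next step of the class computed alike allow for that much. For this step too the sum came within the allowance: 42.1 kcal/mol, 0.0 kcal/mol from its barrier at ωB97M-V/def2-TZVP; with nothing added the two barriers lie 1.1 kcal/mol apart; this step is itself among the 170 steps counted.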